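Which groups sit on the reacting atoms of `C1CC([NH2+:7][BH3-:5])C1.C/[CH:4]=[N:8]/C>>C1CC([NH:7][BH2:5])C1.C[CH2:4][NH:8]C`? N7 carries H7, a second hydrogen and a ring carbon, and it is bonded to B5, which carries H5 and two further hydrogens. In the imine, C4 carries a methyl group and one hydrogen, N8 carries a methyl group, and C4-N8 is a double bond.

As drawn, from left to right, this step is a transfer of two hydrogens from an amine borane to an imine.

What formal charges and what ring does the left side hold? N7 bears a positive formal charge and B5 a negative one, and the imine bears none. The ring of the amine borane has four carbon atoms.

Which bonds are new on the product side? H5-C4 and H7-N8 are new: H5 passes from B5 to C4, and H7 passes from N7 to N8.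

Which bonds are gone? B5-H5 and H7-N7 are lost, and C4-N8 drops to a single bond.

What stands on the right? In `[BH2:5][NH:7]C1CCC1`, N7 carries one hydrogen and the ring carbon, B5 carries two hydrogens, and neither atom bears a formal charge. In `C[CH2:4][NH:8]C`, C4 carries its methyl group and two hydrogens, which makes an ethyl group, and N8 carries that ethyl group, its methyl group and the former H7.

By reaction energy is meant the difference between the separate, relaxed molecules of the two sides; the energies are electronic, in the gas phase; one set of geometries, optimised at B3LYP-D3(BJ)/def2-SVP, serves both levels.

The reaction energy of this step is -26.1 kcal/mol at M06-2X/def2-TZVP, -25.1 kcal/mol at ωB97M-V/def2-TZVP, a shift of +1.0 kcal/mol.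

For this class (127 counted steps), shifts run from +0.8 kcal/mol to +1.6 kcal/mol in eight cases of ten, with a median of +1.2 kcal/mol; among those counted, this step lies inside that span.

As to a further step of the class, add 1.2 kcal/mol to its reaction energy at M06-2X/def2-TZVP to estimate the one at ωB97M-V/def2-TZVP, usually to within 0.4 kcal/mol, that span's farthest reach from its median; what the margin covers is the shift's spread among the counted steps, not the error of either level.

On this step: -26.1 kcal/mol plus 1.2 kcal/mol gives -24.9 kcal/mol; the value computed at ωB97M-V/def2-TZVP is -25.1 kcal/mol; the two values lie 0.2 kcal/mol apart, inside the margin.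

How often such an estimate holds was counted on some computed cases of the class; for further cases it may hold less often.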